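In the reactant `CC/[C:5]([CH3:9])=[CH:6]/[CH:7]=[O:3]`, C5 carries an ethyl group and the methyl carbon C9, and a double bond joins C5 to C6, which bears one hydrogen and the aldehyde carbon C7 with its oxygen O3. The product `CC[C:5](=[CH2:9])/[CH:6]=[CH:7]\[OH:3]` is a dienol with a terminal methylene carbon C9 on C5 and a hydroxyl group at O3 on C7. The step drawn here, read from left to right, is a [1,5] sigmatropic shift of hydrogen from a methyl group, cis to the carbonyl group, to the oxygen of an enone or enal, giving a dienol. The donor carbon C9 is bonded to C5 alone among the heavy atoms, and the receiving atom O3, bonded to C7 alone, carries no hydrogen in the reactant. H9 passes from C9 to O3: H9-C9 is gone on the product side, and H9-O3 is the new bond. C9-C5 rises to a double bond, and C5-C6 drops to a single bond. C6-C7 rises to a double bond, and C7-O3 drops to a single bond. The comparison is of electronic energies in the gas phase; each reaction energy is taken between the reactant and the product, each at its lowest located minimum; both levels are run on one set of geometries, from B3LYP-D3(BJ)/def2-SVP. The reaction energy of this step is 7.7 kcal/mol at M06-2X/def2-TZVP, 9.3 kcal/mol at ωB97M-V/def2-TZVP, a shift of +1.6 kcal/mol. Over 153 counted steps of this class, the median shift is +1.8 kcal/mol, with eight of ten between +1.5 kcal/mol and +2.0 kcal/mol; among those counted, this step lies inside that span. For a further step of this class, the class's rule gives its reaction energy at ωB97M-V/def2-TZVP as the one at M06-2X/def2-TZVP plus 1.8 kcal/mol, usually to within 0.3 kcal/mol (how far the span above reaches from its median); that margin is on the change of level alone. Worked on this step, 7.7 kcal/mol plus 1.8 kcal/mol makes 9.5 kcal/mol, against 9.3 kcal/mol at ωB97M-V/def2-TZVP; the difference, 0.2 kcal/mol, is inside the margin.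

How often such an estimate holds was counted on some computed cases of the class; for further cases it may hold less often.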